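The bonds to make and break stand in one line, `Fc1cccc([C:9]#[CH:1])c1.C[B:7](Cl)[Cl:8]>>C[B:7](Cl)/[CH:1]=[C:9](/c1cccc(F)c1)[Cl:8]`: C1-B7 forms, C9-Cl8 forms, and B7-Cl8 breaks. Boron keeps its methyl group and its other chlorine. C1 carries the hydrogen and C9 the fluorophenyl ring, and the two carbons share a triple bond on the left and a double bond on the right. The step drawn here, read from left to right, is a haloboration of an alkyne, boron and the halogen adding to one side over four centres.

One saddle point lies between these two sides. How high is it? Which number deserves the name of the barrier, once the kind of energy and the level of theory are open to choice?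

A starting convention settles the first question. Unless the sentence names something else, read every energy as electronic energy at ωB97M-V/def2-TZVP on geometries from B3LYP-D3(BJ)/def2-SVP in the gas phase and every barrier as measured from the separated molecules. Counted this way, the saddle point stands for a 14.6 kcal/mol barrier at ωB97M-V/def2-TZVP//B3LYP-D3(BJ)/def2-SVP in the gas phase, in electronic energy, above the separated molecules.

What does the vibrational ground state do to that figure? With zero-point energy counted in, the step has a 15.4 kcal/mol barrier at ωB97M-V/def2-TZVP//B3LYP-D3(BJ)/def2-SVP in the gas phase, in electronic energy with zero-point energy, above the separated molecules. Going from electronic energy to electronic energy with zero-point energy at B3LYP-D3(BJ)/def2-SVP in the gas phase moves the barrier, counted from the separated molecules, by 0.8 kcal/mol: the two values count as about the same.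

Does enthalpy change the picture? The step now shows a 15.0 kcal/mol barrier at ωB97M-V/def2-TZVP//B3LYP-D3(BJ)/def2-SVP in the gas phase, in enthalpy, above the separated molecules. Going from electronic energy to enthalpy at B3LYP-D3(BJ)/def2-SVP in the gas phase moves the barrier, counted from the separated molecules, by 0.4 kcal/mol: the two values count as about the same.

What about free energy? Here the calculation arrives at a 28.2 kcal/mol barrier at ωB97M-V/def2-TZVP//B3LYP-D3(BJ)/def2-SVP in the gas phase, in free energy (harmonic, 1 atm), above the separated molecules. Seen as a shift, going from electronic energy to free energy (harmonic, 1 atm) at B3LYP-D3(BJ)/def2-SVP in the gas phase raises the barrier, counted from the separated molecules, by 13.6 kcal/mol.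

How much hangs on the treatment of the low modes? Treating them by Grimme's scheme yields a 29.2 kcal/mol barrier at ωB97M-V/def2-TZVP//B3LYP-D3(BJ)/def2-SVP in the gas phase, in free energy (low modes after Grimme, 1 atm), above the separated molecules. As a shift, going from electronic energy to free energy (low modes after Grimme, 1 atm) at B3LYP-D3(BJ)/def2-SVP in the gas phase raises the barrier, counted from the separated molecules, by 14.6 kcal/mol.

One choice remains within the free energy. A standard state is the reference concentration at which every dissolved species is taken to stand when its free energy is quoted. With the harmonic treatment, this choice leads to a 26.3 kcal/mol barrier at ωB97M-V/def2-TZVP//B3LYP-D3(BJ)/def2-SVP in the gas phase, in free energy (harmonic, 1 M), above the separated molecules. Going from electronic energy to free energy (harmonic, 1 M) at B3LYP-D3(BJ)/def2-SVP in the gas phase raises the barrier, counted from the separated molecules, by 11.7 kcal/mol. With Grimme's low modes, the same choice leads to a 27.3 kcal/mol barrier at ωB97M-V/def2-TZVP//B3LYP-D3(BJ)/def2-SVP in the gas phase, in free energy (low modes after Grimme, 1 M), above the separated molecules. Going from electronic energy to free energy (low modes after Grimme, 1 M) at B3LYP-D3(BJ)/def2-SVP in the gas phase raises the barrier, counted from the separated molecules, by 12.7 kcal/mol.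

Now the level of theory: what do other methods make of the same structures? The barrier in electronic energy above the separated molecules in the gas phase, always with the saddle point and the minima on both sides as optimised at B3LYP-D3(BJ)/def2-SVP, comes to 10.2 kcal/mol at B3LYP-D3(BJ)/def2-SVP, 7.7 kcal/mol at PBE0-D3(BJ)/def2-SVP, 14.6 kcal/mol at ωB97X-D/6-311+G(d,p) and 14.6 kcal/mol at ωB97M-V/def2-TZVP. Taken one at a time, going from B3LYP-D3(BJ)/def2-SVP to PBE0-D3(BJ)/def2-SVP//B3LYP-D3(BJ)/def2-SVP, in electronic energy in the gas phase, lowers the barrier, counted from the separated molecules, by 2.5 kcal/mol. For the remaining comparison, going from B3LYP-D3(BJ)/def2-SVP to ωB97X-D/6-311+G(d,p)//B3LYP-D3(BJ)/def2-SVP, in electronic energy in the gas phase, raises the barrier, counted from the separated molecules, by 4.4 kcal/mol.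

Where does the step lead, once C1-B7 and C9-Cl8 stand in the product? The step has a reaction energy of -13.1 kcal/mol at B3LYP-D3(BJ)/def2-SVP in the gas phase, in electronic energy, between the minima at the two ends of the path. The path shows a reaction energy of -11.2 kcal/mol at ωB97M-V/def2-TZVP//B3LYP-D3(BJ)/def2-SVP in the gas phase, in electronic energy, between the minima at the two ends of the path.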